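`CC[C:5]1=[CH:7][S:9][C:6](C)(C)[CH:2]=[CH:3]1`

Two methyl groups sit on C6 and an ethyl group sits on C5, as you can read from the labels in this reaction: `CC[C:5]1=[CH:7][S:9][C:6](C)(C)[CH:2]=[CH:3]1>>CC/[C:5]([CH:7]=[S:9])=[CH:3]/[CH:2]=[C:6](C)C`. Each of C7, C2 and C3 carries one hydrogen, and S9 has no group of its own. As drawn, from left to right, this step is a six-electron ring opening of a 2H-thiopyran, in which the bond from sulfur to the saturated ring carbon breaks, to an open-chain thiocarbonyl compound with a cis middle double bond.

What is the molecule on the left? It is a six-membered ring of five carbons and one sulfur, with two carbon-carbon double bonds. C5 and C7 share one of them, C2 and C3 share the other, and S9 stands between C7 and C6.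

And the molecule on the right? You have an open chain with S9 at one end and C6, bearing its two methyl groups, at the other. C5 is the branch point of that chain, bonded to the ethyl group, to C7 and to C3.

Which bond is gone? S9-C6 breaks. What happens to the bonds that remain? S9-C7 rises to a double bond. C6-C2 rises to a double bond, and C3-C5 rises to a double bond. C2-C3 drops to a single bond, and C5-C7 drops to a single bond.

The energies are electronic, in the gas phase; reaction energies are differences between the reactant and the product, each at its lowest located minimum; only the level of the energy changes: the geometries are those of B3LYP-D3(BJ)/def2-SVP. The reaction energy of this step is 15.4 kcal/mol at M06-2X/def2-TZVP, 17.5 kcal/mol at ωB97M-V/def2-TZVP, a shift of +2.1 kcal/mol. Within the class, over 290 counted steps, shifts run from +0.8 kcal/mol to +1.7 kcal/mol in eight cases of ten, with a median of +1.4 kcal/mol; this step, one of those counted, lies over that span. On a further step of the class, the reaction energy at ωB97M-V/def2-TZVP is estimated as the one at M06-2X/def2-TZVP plus 1.4 kcal/mol, with a margin of 0.6 kcal/mol, that span's farthest reach from its median; that margin is on the change of level alone. On this step: 15.4 kcal/mol plus 1.4 kcal/mol gives 16.8 kcal/mol, against 17.5 kcal/mol at ωB97M-V/def2-TZVP; the difference, 0.7 kcal/mol, is outside the margin.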